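`C=[C:9](C/[N:4]=[C:1](/C)N)[NH:2]C>>C=[C:9]1C[N:4]1[C:1](C)(N)[NH:2]C` Which atom of the methylamino group is most positive at the transition state of the three places along the path? As drawn, the open chain joins an enamine carbon that bears a methylamino group, through a methylene group, to the imine nitrogen of an acetamidine. The product holds a three-membered ring with an exocyclic methylene group. N2-C1 forms, C9-N4 forms, and N2-C9 breaks.

Atom by atom, the IAO charge, at B3LYP-D3(BJ)/def2-SVP, in e at the reactant end of the path, then at the transition state, then at the product end: C1 0.26, 0.33, 0.33; N4 -0.36, -0.42, -0.24; C9 0.12, 0.15, 0.12; N2 -0.33, -0.22, -0.43. N2 is the nitrogen of the methylamino group, bonded on the reactant side to the enamine carbon and on the product side to the former amidine carbon, and N2 is more positive at the transition state than at either end of the path: by 0.11 e than at the reactant end, by 0.21 e than at the product end.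

Once more in the order reactant end of the path, transition state, product end, the bonds that change have these Wiberg orders (IAO basis, at B3LYP-D3(BJ)/def2-SVP): N2-C1 0.00, 0.82, 0.98; C9-N4 0.01, 0.62, 1.09; N2-C9 1.15, 0.58, 0.00; C1-N4 1.77, 1.02, 0.93. N2-C1 joins the methylamino nitrogen to the carbon that carries a methyl and an amino group, N2-C9 joins the same nitrogen to the alkene carbon, and the calculation finds that at the transition state N2-C1, which forms, has gone through 84% of its change in bond order, the most among the bonds that form or break, and N2-C9, which breaks, through 50%, the least. Over the bonds that form or break (N2-C1, C9-N4 and N2-C9), and not over those that only change their order, the synchronicity at the transition state comes to 0.84; at 1 all of them would have gone through the same share of their change in bond order. The reacting atoms C1, N4, C9 and N2 form a ring of four atoms at the saddle point, and the transition state has a single imaginary frequency of 650i cm-1; of the stretching of the three forming and breaking bonds in that mode N2-C9 makes up the largest share, 55%. Added up over the changing bonds that end at one atom, the Wiberg orders at the reactant end of the path, at the transition state and at the product end come to: N2 (N2-C1 and N2-C9): 1.15, 1.40, 0.98, highest at the transition state. Where a labelled nitrogen or oxygen atom with two or more changing bonds is more positive at the transition state than at either end of the path, the sum of these bonds' orders is highest at the transition state, by 0.10 or more against both ends, in 97 of every 100 such atoms in the steps computed for this set as this one was, neither highest nor lowest by that much in 2, and lowest in 1; N2 belongs to the 97 with the highest sum at the transition state. For the transfer of the methylamino group with closure of the C9-N4 bond the computed path shows a barrier of 86.0 kcal/mol in electronic energy above the minimum at the reactant end of the path at ωB97M-V/def2-TZVP//B3LYP-D3(BJ)/def2-SVP in the gas phase.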